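`C[C:4](=O)[CH2:6]/[C:3](N)=[CH:2]\O`

Let us begin with the ring in which the bonds change: at the saddle point the reacting atoms C4, C6, C3 and C2 form a ring of four atoms. We write the whole step on the board, `C[C:4](=O)[CH2:6]/[C:3](N)=[CH:2]\O>>C[C:4](=O)[C@@H:2](O)[C:3](N)=[CH2:6]`, and read it from the left. There, C4 is the carbonyl carbon of an acetyl group and is bonded to the methylene carbon C6. C6 is joined to C3, which carries the amino group and a double bond to C2, and C2 carries the hydroxyl group. On the right, the acetyl group stands on C2, and C6 is now a terminal methylene end. So the acetyl group passes from C6 to C2 in this step. C4-C2 forms and C6-C4 breaks. C6-C3 rises to a double bond, and C3-C2 drops to a single bond.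

The saddle point and the minima on both sides are optimised at B3LYP-D3(BJ)/def2-SVP in gas phase, and every other level we bring in is a single point on those structures. Energies are given in electronic energy at B3LYP-D3(BJ)/def2-SVP in the gas phase, unless something else is named, and a barrier is counted from the minimum at the reactant end of the path. Two questions now go on the board. How high is the barrier of this step at each level? And what is the energy between the two ends of the path at each level?

We take the shifts before the barriers. On the first line goes the level that shares its basis set with the level of the structures. Set against B3LYP-D3(BJ)/def2-SVP, B3LYP/def2-SVP//B3LYP-D3(BJ)/def2-SVP raises the barrier, counted from the minimum at the reactant end of the path, by 1.4 kcal/mol, both in electronic energy in the gas phase. Then comes a level with another functional and another basis set. Set against B3LYP-D3(BJ)/def2-SVP, M06-2X/def2-TZVP//B3LYP-D3(BJ)/def2-SVP raises the barrier, counted from the minimum at the reactant end of the path, by 1.7 kcal/mol, both in electronic energy in the gas phase. The third line keeps that second basis set and brings in a further functional. Set against B3LYP-D3(BJ)/def2-SVP, ωB97M-V/def2-TZVP//B3LYP-D3(BJ)/def2-SVP raises the barrier, counted from the minimum at the reactant end of the path, by 3.1 kcal/mol, both in electronic energy in the gas phase.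

Now the barriers themselves, in the same order. Our starting line is the level of the structures, with a barrier in electronic energy above the minimum at the reactant end of the path at B3LYP-D3(BJ)/def2-SVP in the gas phase that comes to 53.7 kcal/mol. Beneath it we write a barrier in electronic energy above the minimum at the reactant end of the path at B3LYP/def2-SVP//B3LYP-D3(BJ)/def2-SVP in the gas phase that comes to 55.1 kcal/mol. The next line carries a barrier in electronic energy above the minimum at the reactant end of the path at M06-2X/def2-TZVP//B3LYP-D3(BJ)/def2-SVP in the gas phase that comes to 55.4 kcal/mol. The final line of this column carries a barrier in electronic energy above the minimum at the reactant end of the path at ωB97M-V/def2-TZVP//B3LYP-D3(BJ)/def2-SVP in the gas phase that comes to 56.7 kcal/mol.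

We turn to the two ends of the path and keep the order of the levels. The column opens with a -2.0 kcal/mol reaction energy in electronic energy between the minima at the two ends of the path at B3LYP-D3(BJ)/def2-SVP in the gas phase. Beneath it stands a -1.7 kcal/mol reaction energy in electronic energy between the minima at the two ends of the path at B3LYP/def2-SVP//B3LYP-D3(BJ)/def2-SVP in the gas phase. The next entry is a -2.3 kcal/mol reaction energy in electronic energy between the minima at the two ends of the path at M06-2X/def2-TZVP//B3LYP-D3(BJ)/def2-SVP in the gas phase. The column closes with a -2.3 kcal/mol reaction energy in electronic energy between the minima at the two ends of the path at ωB97M-V/def2-TZVP//B3LYP-D3(BJ)/def2-SVP in the gas phase.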